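`NC(=O)[C:9]([CH2:2][CH2:8][CH:1]=[CH2:6])=[CH2:3]`

Look at C9 with me. It carries the amide group, it is double-bonded to the methylene end C3, and it is single-bonded to C2. From C2 the chain runs through C8 to C1, and C1 is double-bonded to the methylene end C6. So you have a chain of six carbons, C3, C9, C2, C8, C1 and C6, and the amide group on C9 is its only substituent.

Here is the step as drawn: `NC(=O)[C:9]([CH2:2][CH2:8][CH:1]=[CH2:6])=[CH2:3]>>NC(=O)[C:9](=[CH2:2])[CH2:3][CH2:6][CH:1]=[CH2:8]`

As drawn, from left to right, this step is a Cope rearrangement.

What must change? The bond C6-C3 forms and the bond C8-C2 breaks. C1-C8 and C2-C9 each rise to a double bond, while C6-C1 and C9-C3 each drop to a single bond. Take away the labels and both sides read `C=CCCC(=C)C(N)=O`. At the saddle point the six reacting atoms form a ring, and its shape is a chair.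

So how high is the barrier? And which figure do you quote, when one saddle point can be described by several correct numbers? Let us take them in turn.

Unless something else is named, an energy here is an electronic energy at ωB97M-V/def2-TZVP on geometries from B3LYP-D3(BJ)/def2-SVP in the gas phase, and a barrier is counted from the reactant at its lowest located minimum. For the bare electronic energy, the calculation finds a 33.0 kcal/mol barrier in electronic energy above the reactant at its lowest located minimum at ωB97M-V/def2-TZVP//B3LYP-D3(BJ)/def2-SVP in the gas phase.

What does zero-point energy do? Going from electronic energy to electronic energy with zero-point energy at B3LYP-D3(BJ)/def2-SVP in the gas phase moves the barrier, counted from the reactant at its lowest located minimum, by 0.0 kcal/mol, which counts as about the same. As a barrier, that comes to a 33.0 kcal/mol barrier in electronic energy with zero-point energy above the reactant at its lowest located minimum at ωB97M-V/def2-TZVP//B3LYP-D3(BJ)/def2-SVP in the gas phase.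

And enthalpy? It brings you to a 32.1 kcal/mol barrier in enthalpy above the reactant at its lowest located minimum at ωB97M-V/def2-TZVP//B3LYP-D3(BJ)/def2-SVP in the gas phase.

Free energy is the next kind, and here you meet a 35.1 kcal/mol barrier in free energy (harmonic, 1 atm) above the reactant at its lowest located minimum at ωB97M-V/def2-TZVP//B3LYP-D3(BJ)/def2-SVP in the gas phase. Going from electronic energy to free energy (harmonic, 1 atm) at B3LYP-D3(BJ)/def2-SVP in the gas phase raises the barrier, counted from the reactant at its lowest located minimum, by 2.1 kcal/mol.

Now for the soft vibrations. The treatment of low modes after Grimme gives each vibration an entropy between that of a harmonic oscillator and that of a free rotor, nearer the rotor the softer the vibration, and it keeps zero-point energy and enthalpy harmonic. With that treatment you arrive at a 34.3 kcal/mol barrier in free energy (low modes after Grimme, 1 atm) above the reactant at its lowest located minimum at ωB97M-V/def2-TZVP//B3LYP-D3(BJ)/def2-SVP in the gas phase.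

What remains? The standard state. Here the calculation has a 35.1 kcal/mol barrier in free energy (harmonic, 1 M) above the reactant at its lowest located minimum at ωB97M-V/def2-TZVP//B3LYP-D3(BJ)/def2-SVP in the gas phase, and beside it stands a 34.3 kcal/mol barrier in free energy (low modes after Grimme, 1 M) above the reactant at its lowest located minimum at ωB97M-V/def2-TZVP//B3LYP-D3(BJ)/def2-SVP in the gas phase.

Where does the step lead? One figure is a reaction energy of -1.1 kcal/mol in electronic energy between the minima at the two ends of the path at B3LYP-D3(BJ)/def2-SVP in the gas phase. The other is a reaction energy of -1.1 kcal/mol in electronic energy between the minima at the two ends of the path at ωB97M-V/def2-TZVP//B3LYP-D3(BJ)/def2-SVP in the gas phase.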